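`C[SiH2:7][CH2:6][C@@H:4](c1cccc(F)c1)[F:2]`

I begin with the drawing. C4 carries F2, one hydrogen and a phenyl ring with a fluorine in the meta position. Its neighbour C6 is a methylene bound to Si7, and Si7 holds a methyl group and two hydrogens. Here is the step: `C[SiH2:7][CH2:6][C@@H:4](c1cccc(F)c1)[F:2]>>C[SiH2:7][F:2].Fc1cccc([CH:4]=[CH2:6])c1`. As drawn, from left to right, this step is a four-centre beta-elimination of a 2-substituted ethylsilane. Si7-F2 forms. Si7-C6 and C4-F2 break. C6-C4 rises to a double bond. Two molecules come out.

What should the climb cost? The forecaster reasoned that silicon could accept a fifth partner and begin bonding to F2 while still bound to C6. It expected a partial positive charge on C4, spread over the ring. The forecaster argued that the neighbouring silicon-carbon bond would help stabilise that charge. The ring fluorine should blunt this help only slightly. Twisting the fluorine toward silicon should keep the barrier up. The forecaster assumed that the gas phase would give the charge separation no relief.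

And the balance of the whole step? The forecaster reasoned that the silicon-fluorine bond would more than pay for C4-F2. It expected the conjugated pi bond to roughly replace Si7-C6. The forecaster concluded that the step should run downhill.

Now I commit to numbers. I fix the frame: here the level is ωB97M-V/def2-TZVP//B3LYP-D3(BJ)/def2-SVP in the gas phase, energies are told in electronic energy and a barrier is measured from the reactant at its lowest located minimum, save where something else is named. The saddle point stands at a 31.5 kcal/mol barrier at ωB97M-V/def2-TZVP//B3LYP-D3(BJ)/def2-SVP in the gas phase, in electronic energy, above the reactant at its lowest located minimum. The blind forecast of 32.0 kcal/mol for the barrier in electronic energy above the reactant at its lowest located minimum at ωB97M-V/def2-TZVP//B3LYP-D3(BJ)/def2-SVP in the gas phase was 0.5 kcal/mol too high, which counts as a hit.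

I go through the kinds of energy from this bare value, one at a time. I take the vibrational ground state on board and reach a 29.9 kcal/mol barrier at ωB97M-V/def2-TZVP//B3LYP-D3(BJ)/def2-SVP in the gas phase, in electronic energy with zero-point energy, above the reactant at its lowest located minimum. The enthalpy of activation is the heat taken up in going from the reactant to the saddle point at constant pressure. That heat comes to a 29.9 kcal/mol barrier at ωB97M-V/def2-TZVP//B3LYP-D3(BJ)/def2-SVP in the gas phase, in enthalpy, above the reactant at its lowest located minimum. I move on to a 29.6 kcal/mol barrier at ωB97M-V/def2-TZVP//B3LYP-D3(BJ)/def2-SVP in the gas phase, in free energy (harmonic, 1 atm), above the reactant at its lowest located minimum. The standard state changes in a 29.6 kcal/mol barrier at ωB97M-V/def2-TZVP//B3LYP-D3(BJ)/def2-SVP in the gas phase, in free energy (harmonic, 1 M), above the reactant at its lowest located minimum. The low modes get their own treatment in a 29.8 kcal/mol barrier at ωB97M-V/def2-TZVP//B3LYP-D3(BJ)/def2-SVP in the gas phase, in free energy (low modes after Grimme, 1 atm), above the reactant at its lowest located minimum. I close the climb with a 29.8 kcal/mol barrier at ωB97M-V/def2-TZVP//B3LYP-D3(BJ)/def2-SVP in the gas phase, in free energy (low modes after Grimme, 1 M), above the reactant at its lowest located minimum.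

Where does the step lead? I start with a reaction energy of -18.4 kcal/mol at B3LYP-D3(BJ)/def2-SVP in the gas phase, in electronic energy, between the minima at the two ends of the path. The path closes with a reaction energy of -21.2 kcal/mol at ωB97M-V/def2-TZVP//B3LYP-D3(BJ)/def2-SVP in the gas phase, in electronic energy, between the minima at the two ends of the path. The step delivers a reaction energy of -16.2 kcal/mol at ωB97M-V/def2-TZVP//B3LYP-D3(BJ)/def2-SVP in the gas phase, in electronic energy, between the separate, relaxed molecules of the two sides. The blind forecast of -12.0 kcal/mol for the reaction energy in electronic energy between the separate, relaxed molecules of the two sides at ωB97M-V/def2-TZVP//B3LYP-D3(BJ)/def2-SVP in the gas phase was 4.2 kcal/mol too high.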